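Let us put the step on the board: `O(C)c1cc2c(C[N:1](Cc3nc(sc3)-c3ccc4ccccc4c3)CC2)cc1OC.[CH2:8](C(NC)=O)[Cl:3]>>CNC(=O)[CH2:8][N@+:1]1(Cc2csc(-c3ccc4ccccc4c3)n2)CCc2cc(OC)c(OC)cc2C1.[Cl-:3]`. On the left, N1 of the substrate sits in a ring fused to a benzene ring with two methoxy groups, and its third substituent is a methylene joined to a thiazole ring that bears a naphthyl group. Next to C8 of the chloroacetamide stand Cl3 and the carbonyl carbon of the amide, whose nitrogen carries a methyl group. Both partners are neutral as drawn. On the right, N1 bears a formal positive charge and Cl3 is a chloride anion. So one bond forms, N1-C8, and one breaks, C8-Cl3. What happens here is a substitution of halide by a tertiary amine.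

What should we look for, from these structures alone? The forecaster reasoned that turning two neutral partners into a pair of opposite charges would cost energy. It reasoned that the amide carbonyl should make C8 more electrophilic. The forecaster judged that a basic amine at N1 should lower the barrier as well. It thought that the three carbon groups on N1 would oppose the approach to some degree. At the saddle point, the carbon-chlorine bond should be stretched clearly beyond its normal length. The forecaster expected N1-C8 to remain longer than a finished ammonium bond, because the groups on N1 and the activated C8 would keep it from closing further.

Now the numbers. For reference, the computation finds a C8-Cl3 distance of 1.79 Å at the start of the path and an N1-C8 distance of 1.50 Å at the product end. The computed saddle point has lengths of 2.05 Å for N1-C8 and 2.29 Å for C8-Cl3 in the transition structure. On N1-C8, the guess of 2.01 Å for N1-C8 lay 0.04 Å too short. The forecast of 2.35 Å for C8-Cl3 lay 0.06 Å too long. And how are the three atoms arranged? We find an angle N1-C8-Cl3 of 167° at the saddle.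

Next, the bonding in that structure. GFN2-xTB supplied the Wiberg bond orders and the charges. We read an N1-C8 bond order of 0.35 at the transition state and a C8-Cl3 bond order of 0.52. Which partner gives electrons? The substrate has given up charge at the transition state, and the chloroacetamide has taken up charge at the saddle point.

How high does the barrier lie, then? OrbMol v2 (a neural network potential) yielded both geometries and energies. Numbers mean gas-phase free energy (low modes treated after Grimme, 298 K, 1 atm), counted from the two partners' complex, save where noted. For this step we arrive at a barrier of 27.9 kcal/mol. The blind guess of 24.0 kcal/mol for the barrier lay 3.9 kcal/mol too low. The barrier is that of one initial conformer. The potential stands in for ωB97M-V with def2-TZVPD.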